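Notes to self on this one. Reactant end of the path, the two partners as drawn: the amine borane `[BH3-:3][NH3+:7]` and the imine `CC(C)[N:8]=[C:2](C)C`. The whole step, with labels on the reacting atoms, is `[BH3-:3][NH3+:7].CC(C)[N:8]=[C:2](C)C>>[BH2:3][NH2:7].CC(C)[NH:8][CH:2](C)C`. The step drawn here, read from left to right, is a transfer of two hydrogens from an amine borane to an imine.

Go through the left side atom by atom. In the amine borane, B3 and N7 are bonded to each other, with a formal minus charge on boron and a formal plus charge on nitrogen. B3 holds three hydrogens and N7 holds three hydrogens; of these, the two that move are called H3 on boron and H7 on nitrogen. The imine has a double bond between C2 and N8. C2 bears two methyl groups and N8 bears an isopropyl group.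

On the right side, H3 and H7 are gone from the boron compound: B3 and N7 carry two hydrogens each and no formal charges. The other compound is a secondary amine, with the former H7 on N8, the former H3 on C2, and two isopropyl groups on N8. Reading across the arrow: H7-N7 breaks. B3-H3 breaks. H7-N8 forms. H3-C2 forms. C2-N8 drops to a single bond.

Open points, to take in turn along the path: how high, where, and in what sequence.

Two conventions for these notes. The bond orders are of Wiberg's kind, in the IAO basis and the charges are IAO charges. What follows is electronic energy at B3LYP-D3(BJ)/def2-SVP in the gas phase wherever nothing else is named, with each barrier counted from the complex of the two partners.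

The atoms to watch are H7 and H3, with their bonds to N7, N8, B3 and C2. At 5% of the stretch of the path in which the bonds change the electronic energy at B3LYP-D3(BJ)/def2-SVP in the gas phase is 10.0 kcal/mol above the complex of the two partners, with H7-N8 at 1.60 Å (bond order 0.18), H3-C2 at 2.09 Å (0.04), H7-N7 at 1.07 Å (0.72), B3-H3 at 1.22 Å (0.93).

How high is the saddle point? The calculation gives a barrier of 19.3 kcal/mol in electronic energy above the complex of the two partners at B3LYP-D3(BJ)/def2-SVP in the gas phase. Beside it stands a barrier of 22.6 kcal/mol in electronic energy above the complex of the two partners at ωB97M-V/def2-TZVP//B3LYP-D3(BJ)/def2-SVP in the gas phase.

Where does the transition state lie along this stretch? The transition state lies at 32% of the stretch of the path in which the bonds change. How far have H7-N7, B3-H3, H7-N8 and H3-C2 come at that point? The four forming and breaking bonds have made 37% of their change in bond order at the transition state, on average: by that measure (under 40% early, over 60% late) it is early; where it lies on the way, in per cent of the stretch, is another measure. Which of the two new bonds has got further there, H7-N8 or H3-C2? At the transition state, H3-C2 is less advanced than H7-N8. And how do the two breaking bonds, H7-N7 and B3-H3, stand against each other there? H7-N7 is further along than B3-H3 at the transition state.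

Do the bonds change together or one after the other? Along the path H7-N8 changes before H3-C2. Where along the stretch do these two bonds reach the middle of their change? H7-N8 reaches half of its change at 31% of the stretch of the path in which the bonds change, and H3-C2 reaches half of its change at 49% of that stretch. Does H7-N7 keep pace with H7-N8? Along the path H7-N7 and H7-N8 change together. The path has a single stage.

Now back to N8 and C2, the atoms that end up holding H7 and H3. At 97% of the stretch of the path in which the bonds change the electronic energy at B3LYP-D3(BJ)/def2-SVP in the gas phase is 9.0 kcal/mol below the complex of the two partners, with H7-N8 at 1.02 Å (bond order 0.89), H3-C2 at 1.12 Å (0.83), H7-N7 at 2.17 Å (0.03), B3-H3 at 1.84 Å (0.09). The point at 97% of that stretch is not the path's end: its energy stands 6.5 kcal/mol above the minimum at the product end of the path. The step has a reaction energy of -15.5 kcal/mol in electronic energy between the minima at the two ends of the path at B3LYP-D3(BJ)/def2-SVP in the gas phase.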